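The path starts at its reactant end, where no bond has begun to change and there are still two separate molecules. The step as drawn is `O=c1o[cH:3][c:9](C(F)(F)F)[cH:1][cH:7]1.CCOC(=O)[C:8]#[CH:4]>>CCOC(=O)[C:8]1=[CH:4][C@H:7]2C(=O)O[C@@H:3]1[C:9](C(F)(F)F)=[CH:1]2`.

As drawn, from left to right, this step is a Diels-Alder reaction of a 2-pyrone with an alkyne.

What are the two molecules? One is `O=c1o[cH:3][c:9](C(F)(F)F)[cH:1][cH:7]1`, a six-membered lactone. Its ring runs from the unlabelled carbonyl carbon through the ring oxygen to C3, on to C9, C1 and C7, and back to the carbonyl carbon. The other is `CCOC(=O)[C:8]#[CH:4]`, a terminal alkyne whose triple bond joins C8 and C4.

What do the reacting atoms carry? In the ring, C3 bears a hydrogen and is bonded to the ring oxygen. C7 also bears a hydrogen, and its neighbour is the lactone carbonyl carbon. C9, next to C3, bears the trifluoromethyl group, and C1, between C9 and C7, bears a hydrogen. On the alkyne, C8 bears the ethyl ester group, attached through its carbonyl carbon, and C4 bears a hydrogen.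

Which bonds are made and which are lost? Two bonds form, C7-C4 and C3-C8. The ring carbon beside the lactone carbonyl thus joins the alkyne carbon that bears the hydrogen, and the ring carbon beside the ring oxygen joins the alkyne carbon that bears the ester group. No bond breaks as drawn, so the lactone link stays whole.

Which bonds change their order? In the ring, C1-C9 rises to a double bond, while C7-C1 and C9-C3 each drop to a single bond. C4-C8, a triple bond in the alkyne, is a double bond in the product.

What structure comes out? The product is `CCOC(=O)[C:8]1=[CH:4][C@H:7]2C(=O)O[C@@H:3]1[C:9](C(F)(F)F)=[CH:1]2`, a bridged bicycle with C3 and C7 as its bridgeheads. Three bridges link them: C8 and C4 with their double bond, C9 and C1 with theirs, and the lactone oxygen with the carbonyl carbon. The ester group stands on C8 and the trifluoromethyl group on C9, and both of these carbons are bonded to C3.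

How far along the path do the two new bonds stand at the saddle point, and where does that place this step among its like?

Energies are electronic, at B3LYP-D3(BJ)/def2-SVP in the gas phase, counted from the complex of the two partners; how far a bond has come means the share made of its change in Wiberg bond order between the path's two ends. This step's barrier is 24.0 kcal/mol and its reaction energy -36.2 kcal/mol. At the saddle point C7-C4 measures 2.17 Å (bond order 0.36) and C3-C8 measures 2.24 Å (bond order 0.31). At the saddle point the two forming bonds have come 34% of their way on the mean; its class, 157 steps computed alike, has a median of 33%, with eight of ten from 31% to 35%: this step lies at the upper edge of that span, within a point of its end. Up to a reaction energy of -31.9 kcal/mol, their median, these steps make up the more downhill half, with saddle points at a median of 32%; the other half at 34%: in this class the bonds have come less far at the saddle points of the more downhill steps; this step is of the more downhill half. Three classes computed alike, in the order of their median reaction energies, each with that median and with the median of how far the bonds have come at its saddle points: a diimide reduction of an alkene, 231 steps: -71.4 kcal/mol, 21%; this step's class, 157 steps: -31.9 kcal/mol, 33%; a [2,3]-sigmatropic rearrangement of a propargylic sulfenate to an allenyl sulfoxide, 72 steps: +4.1 kcal/mol, 50%. On a next step of this step's class allow for 2 points to either side of the class's median: eight of ten or more of its steps lie within that; less far the more downhill that next step is. At the more reliable ωB97M-V/def2-TZVP the median reaction energy for the [2,3]-sigmatropic rearrangement of a propargylic sulfenate to an allenyl sulfoxide would be about -4 kcal/mol in place of +4.1 kcal/mol, so over half of the steps counted for it are downhill, not uphill.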